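On the page stands `Clc1ccc(cc1Cl)[C@H]1[C@@H]2[N:9](CC[C@](C[C@@H]2c2ccc(c(Cl)c2)Cl)(N2CCCCC2)C1)CCC[CH2:3][Br:6]>>c1c(c(cc(c1)[C@H]1[C@H]2[C@@H](c3ccc(Cl)c(Cl)c3)C[C@](CC[N+:9]32CCC[CH2:3]3)(C1)N1CCCCC1)Cl)Cl.[Br-:6]`. The forecaster thought of charge at once, because two neutral centres would become a cation and an anion. It reasoned that nothing would cushion that separation in the gas phase, so the charge should push up the barrier. The drawing shows a ring closure in which an amine expels bromide from its own chain.

The forecaster expected help from C3 as an unhindered primary carbon, and bromide should help as a good leaving group. It judged that closing the ring would freeze only a few rotors, so the entropic cost should be small. The short tether should keep the approach at C3 from being straight, and that bend should cost energy. The forecaster argued that making a quaternary centre at N9 would add a further cost among its substituted neighbours. Against that, the departing bromide should gain from nearby polarised carbon-hydrogen bonds and the electron-poor aryl rings, and the growing ammonium centre should attract it as well. The forecaster concluded on one figure for the barrier by balancing these effects. It reasoned that the ion pair would have to develop largely before the energy peaks, so C3-Br6 should be strongly stretched at the transition state. N9-C3 should be fairly short there, not far above its final length.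

Now the calculation. OrbMol v2 (a neural network potential) supplied both energies and geometries. Barriers count from the reactant-side minimum, as gas-phase free energy (298 K, 1 atm, Grimme's treatment of low modes).

This ring closure comes out with a barrier of 23.9 kcal/mol. The blind guess of 25.0 kcal/mol for the barrier ended up 1.1 kcal/mol too high. The two sides of the step compare as a -3.2 kcal/mol reaction energy, from start to end of the path, with the products still together as an ion pair. A single starting conformer lies behind the barrier.

Next come the bonds themselves. The bond orders are Wiberg values, from GFN2-xTB. The bromide is attached with C3-Br6 at 1.95 Å at the reactant end of the path, against C3-Br6 at 2.52 Å at the transition state. The guess of 2.55 Å for C3-Br6 lay 0.03 Å too long. The saddle point also has C3-Br6 with a bond order of 0.53.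

On the nitrogen side, the product carries N9-C3 measuring 1.52 Å at the end of the path. The saddle point has N9-C3 with a bond order of 0.35 at the transition state. The optimised structure there has N9-C3 of length 2.00 Å at the saddle point. The guess of 2.05 Å for N9-C3 came out 0.05 Å too long. The potential aims to copy ωB97M-V in def2-TZVPD.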